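Student: How high is the barrier for moving a ring hydrogen of pyrazine onto the neighbouring nitrogen, and how close does a guess from the drawing alone come?

Let us begin with what the forecaster could see. It had the two drawn structures, `c1c[n:5][cH:9]cn1` and `C1=C[NH:5][C+:9]=C[N-]1`, the list of bonds that change, and the method that would be used. It saw no energy, no distance and no frequency. From the drawings anyone can read the following. The reactant is a six-membered ring with two nitrogen atoms opposite each other. H9 sits on C9, and C9 is bonded directly to N5. In the step, C9-H9 breaks and N5-H9 forms. In the product N5 carries the hydrogen, C9 is drawn with a positive formal charge and only two neighbours, and the other nitrogen is drawn with a negative formal charge. C9, H9 and N5 make up a ring of three atoms at the transition state.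

Now the reasoning toward the guesses. The forecaster reasoned that the hydrogen would have to pass through a point where it is partly bonded to both partners at a very acute angle, so that neither partial bond should be well directed. It expected this to make the shift costly. The forecaster argued that the reactant would give up a strong bond from carbon to hydrogen and the stabilization of the intact ring, while the product should be a high-energy tautomer. The forecaster judged that the second ring nitrogen would offer no help to the three-center arrangement. The forecaster concluded that the barrier should lie above the energy difference between the two ends, and that the transition state would come late. For the geometry it expected a stretched C9-H9 contact, and it expected an N5-H9 contact that would already be fairly short.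

Then the calculation. On the course of the path, the path has a single stage. The hydrogen starts from a C9-H9 distance of 1.10 Å at the reactant end of the path, and it ends with an N5-H9 distance of 1.02 Å at the product end of the path. In between, the saddle point shows lengths of 1.18 Å for N5-H9 and 1.36 Å for C9-H9 at the transition state. The calculation also gives a single imaginary frequency of 2002i cm-1, and this mode is the motion of H9 between its two partners: C9-H9 makes up 53% of the stretching of the two forming and breaking bonds in the imaginary mode, and N5-H9 makes up 47% of the stretching of the two forming and breaking bonds in the imaginary mode.

To ask how far the bonds have changed we need a convention: bond orders are Wiberg bond orders in the IAO basis and charges are IAO charges, at B3LYP-D3(BJ)/def2-SVP. The calculation gives C9-H9 with a bond order of 0.38 at the transition state and N5-H9 with a bond order of 0.46. As a measure of position, on average the two forming and breaking bonds stand at 56% of their change in bond order. The charges tell where the electrons go while the hydrogen travels. The calculation gives a charge of 0.15 e on H9 at the reactant end of the path and a charge of -0.03 e on C9. At the saddle point it gives a charge of 0.35 e on H9 at the transition state and a charge of -0.25 e on C9.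

Now the energies, and a word on how they are counted: energies are given in electronic energy at ωB97M-V/def2-TZVP//B3LYP-D3(BJ)/def2-SVP in the gas phase, unless something else is named, and a barrier is counted from the minimum at the reactant end of the path. For the climb the calculation gives a barrier of 90.0 kcal/mol in electronic energy above the minimum at the reactant end of the path at ωB97M-V/def2-TZVP//B3LYP-D3(BJ)/def2-SVP in the gas phase. For the whole step it gives a reaction energy of 44.5 kcal/mol in electronic energy between the minima at the two ends of the path at ωB97M-V/def2-TZVP//B3LYP-D3(BJ)/def2-SVP in the gas phase.

That leaves the guesses, one at a time. On the forming bond, the blind forecast of 1.30 Å for N5-H9 at the transition state came out 0.12 Å too long, which counts as a hit. On the breaking bond, the forecast of 1.40 Å for C9-H9 came out 0.04 Å too long, which counts as a hit. On the place of the saddle point along the path, the blind forecast that the transition state would be late does not hold: the transition state is central. On the height of the climb, the blind forecast of 68.0 kcal/mol for the barrier in electronic energy above the minimum at the reactant end of the path at ωB97M-V/def2-TZVP//B3LYP-D3(BJ)/def2-SVP in the gas phase came out 22.0 kcal/mol too low.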